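`CC(=O)[CH:5]=[N+:4]=[N-:2].CS[C:9](C)=[CH2:8]`

Two bonds have to be made: C5-C8 forms and N2-C9 forms. Nothing is marked as breaking. I start there and work through the atoms.

The first molecule is `CC(=O)[CH:5]=[N+:4]=[N-:2]`. C5 carries the acetyl group and one hydrogen. N4 sits in the middle, and N2 is the terminal nitrogen with the formal negative charge. The second molecule is `CS[C:9](C)=[CH2:8]`. C8 is the methylene end. C9 carries a methyl group and the methylthio group.

I join the ends. C5 goes to C8. N2 goes to C9. The chain C5, N4, N2 plus the pair C9, C8 closes on itself, and the product is `CS[C@:9]1(C)[N:2]=[N:4][C@@H:5](C(C)=O)[CH2:8]1`. In the drawing, C5-N4 drops to a single bond. C8-C9 drops to a single bond as well. The formal charges on the two nitrogens are gone in the product.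

At the saddle point the reacting atoms form a ring of five atoms, with the acetyl carbonyl group s-cis to the C5-N4 bond. The saddle point and the minima on both sides were optimised at B3LYP-D3(BJ)/def2-SVP in the gas phase. Every other level is a single point on those geometries.

Now I need energies, and a convention comes with them: what follows is electronic energy at B3LYP-D3(BJ)/def2-SVP in the gas phase wherever nothing else is named, with each barrier counted from the separated molecules.

How high is the barrier? And how does the number differ when I change the level? I take the shifts one at a time, starting with the same functional in another basis set.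

In electronic energy in the gas phase, the change from B3LYP-D3(BJ)/def2-SVP to B3LYP-D3(BJ)/6-31G(d)//B3LYP-D3(BJ)/def2-SVP lowers the barrier, counted from the separated molecules, by 1.5 kcal/mol.

Next I turn to the triple-zeta single points. In electronic energy in the gas phase, the change from B3LYP-D3(BJ)/def2-SVP to M06-2X/def2-TZVP//B3LYP-D3(BJ)/def2-SVP raises the barrier, counted from the separated molecules, by 6.7 kcal/mol.

For the third, in electronic energy in the gas phase, the change from B3LYP-D3(BJ)/def2-SVP to PBE0-D3(BJ)/def2-TZVP//B3LYP-D3(BJ)/def2-SVP raises the barrier, counted from the separated molecules, by 2.2 kcal/mol.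

For the fourth, in electronic energy in the gas phase, the change from B3LYP-D3(BJ)/def2-SVP to ωB97X-D/def2-TZVP//B3LYP-D3(BJ)/def2-SVP raises the barrier, counted from the separated molecules, by 7.6 kcal/mol.

That covers the shifts. I commit to them and ask for the barriers themselves, in the same order of levels. With the saddle point and the minima on both sides kept as optimised at B3LYP-D3(BJ)/def2-SVP, the barrier in electronic energy above the separated molecules in the gas phase comes to 15.8 kcal/mol at B3LYP-D3(BJ)/def2-SVP, 14.3 kcal/mol at B3LYP-D3(BJ)/6-31G(d), 22.6 kcal/mol at M06-2X/def2-TZVP, 18.1 kcal/mol at PBE0-D3(BJ)/def2-TZVP and 23.4 kcal/mol at ωB97X-D/def2-TZVP.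

One question is left. What does ring closure give back, counted between the two sides? I begin at the geometry's own level, where the calculation finds a reaction energy in electronic energy between the separate, relaxed molecules of the two sides at B3LYP-D3(BJ)/def2-SVP in the gas phase that comes to -28.2 kcal/mol.

The other basis set has a reaction energy in electronic energy between the separate, relaxed molecules of the two sides at B3LYP-D3(BJ)/6-31G(d)//B3LYP-D3(BJ)/def2-SVP in the gas phase that comes to -31.0 kcal/mol.

Then comes a reaction energy in electronic energy between the separate, relaxed molecules of the two sides at M06-2X/def2-TZVP//B3LYP-D3(BJ)/def2-SVP in the gas phase that comes to -28.1 kcal/mol.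

After it stands a reaction energy in electronic energy between the separate, relaxed molecules of the two sides at PBE0-D3(BJ)/def2-TZVP//B3LYP-D3(BJ)/def2-SVP in the gas phase that comes to -31.6 kcal/mol.

The list of levels closes with a reaction energy in electronic energy between the separate, relaxed molecules of the two sides at ωB97X-D/def2-TZVP//B3LYP-D3(BJ)/def2-SVP in the gas phase that comes to -28.7 kcal/mol.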